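Let us start with what stands on the board. The reactant is `C[C:9](=O)[N:2](N)[C:8](C)=[O:1]`, the product `C[C:9](=O)[O:1]/[C:8](C)=[N:2]/N`. N2 carries three things: an amino group and two acetyl groups, one through C9 and one through C8. Each of these two carbons bears a methyl group and a carbonyl oxygen, and the oxygen on C8 is O1. In the product C9 still has its methyl group and its own carbonyl oxygen, and the amino group still sits on N2.

Which bonds must change? C9-O1 forms. N2-C9 breaks. N2-C8 rises to a double bond, and C8-O1 drops to a single bond. The reacting atoms O1, C8, N2 and C9 close a ring of four atoms at the transition state, so we are looking at an acetyl group passing from nitrogen to the neighbouring oxygen.

What would one expect from the drawing alone? The forecaster reasoned that a ring of four atoms would force poor angles at the migrating carbon and at the oxygen. It reasoned also that this oxygen would be a weak nucleophile, so the barrier should be high. The forecaster judged the product side to be the costlier one, so the transition state should be late. On the sequence, the forecaster pictured the oxygen building its bond to C9 ahead of the departure of nitrogen, as an acyl transfer would usually go. It thought that C9 would spend a stretch of the path in a roughly tetrahedral state. Addition and departure should then fall on separate portions of the path, and the forecaster expected two stages around one saddle.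

Now we walk along the path, and we need our conventions. For everything that comes, energies are given in electronic energy at B3LYP-D3(BJ)/def2-SVP in the gas phase, unless something else is named, and a barrier is counted from the minimum at the reactant end of the path. Also, by bond order is meant the Wiberg bond order in the IAO basis, by charge the IAO charge.

We keep our eyes on C9 and its two partners, N2 and O1. In the middle of the stretch the calculation finds this: at 50% of the stretch of the path in which the bonds change the electronic energy at B3LYP-D3(BJ)/def2-SVP in the gas phase is 36.5 kcal/mol above the minimum at the reactant end of the path, with C9-O1 at 1.97 Å (bond order 0.27), N2-C9 at 1.76 Å (0.60).

Where does the top of the path lie? The calculation places it a little further on: the transition state lies at 57% of the stretch of the path in which the bonds change. The climb comes out as a 40.1 kcal/mol barrier in electronic energy above the minimum at the reactant end of the path at B3LYP-D3(BJ)/def2-SVP in the gas phase. Beside it, on the same geometries, stands a 38.8 kcal/mol barrier in electronic energy above the minimum at the reactant end of the path at ωB97M-V/def2-TZVP//B3LYP-D3(BJ)/def2-SVP in the gas phase. On the height: the blind forecast of 38.0 kcal/mol for the barrier in electronic energy above the minimum at the reactant end of the path at B3LYP-D3(BJ)/def2-SVP in the gas phase was 2.1 kcal/mol too low. On the position of the saddle: the blind forecast that the transition state would be late does not hold: judged by how far the bond changes have come, the transition state is central.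

Beyond the saddle we look again at the same two distances around C9. By the calculation, at 75% of the stretch of the path in which the bonds change the electronic energy at B3LYP-D3(BJ)/def2-SVP in the gas phase is 30.0 kcal/mol above the minimum at the reactant end of the path, with C9-O1 at 1.45 Å (bond order 0.83), N2-C9 at 2.28 Å (0.08).

Do the two bonds at C9 change one after the other? For the new bond the calculation finds that C9-O1 reaches half of its change at 58% of the stretch of the path in which the bonds change. For the old bond it finds that N2-C9 reaches half of its change at 53% of that stretch. On the sequence: the blind forecast that C9-O1 would change before N2-C9 along the path stays open: the calculation does not settle it.

What remains is the shape of the whole path. On that: the forecast that the path would run in two stages holds: the path runs in two stages through a single transition state, with no minimum between them.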